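What is the barrier of the step `COC(=O)C[N+:7](=[CH2:1])[O-:3].C1COC([C:5]#[CH:2])O1>>COC(=O)C[N:7]1[CH2:1][CH:2]=[C:5](C2OCCO2)[O:3]1`, how long are its two forming bonds at the transition state, and where on the path does that transition state lie?

The forecaster had the structures, the bonds that change, the level, the medium and this question in front of it; it had no number of the calculation. The step drawn here, read from left to right, is a 1,3-dipolar cycloaddition of a nitrone to an alkyne. Partner A is `[CH2:1]=[N+:7]([O-:3])CC(=O)OC`, which bears C1, O3 and N7, and partner B is `[CH:2]#[C:5]C1OCCO1`, which bears C2 and C5. Read from the drawing, partner A has a carbon end C1 that bears two hydrogens, a nitrogen N7 with the positive formal charge and the ester side chain, and an oxygen O3 with the negative formal charge. Partner B has a terminal carbon C2 with its hydrogen and an inner carbon C5 that carries a five-membered ring with two oxygens. C1-C2 forms, O3-C5 forms, and the new ring closes through C1, C2, C5, O3 and N7, five atoms in all. C1-N7 drops to a single bond, and C2-C5 drops to a double bond.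

From these structures the forecaster reasoned toward the barrier, the two lengths and the place of the transition state on the path. The forecaster reasoned that an unsubstituted C1 should keep the barrier toward the low end of the range it pictured. The forecaster judged that the ester side chain would matter little because it would sit remote from the forming bonds. The forecaster expected the ring on C5 to activate the triple bond slightly through its two oxygens. The forecaster mistook C1 for the better nucleophile, which in a nitrone is the oxygen, and reasoned that C2 would be the better acceptor. The forecaster expected both contacts to sit well above their final lengths, and it expected the oxygen contact O3-C5 to be the longer one. The forecaster concluded that the transition state would lie midway along the path.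

Now the calculation, beginning with the frontier orbitals of the two partners. Partner A has the HOMO of partner A at -6.3 eV at B3LYP-D3(BJ)/def2-SVP and the LUMO of partner A at -0.9 eV at B3LYP-D3(BJ)/def2-SVP. Partner B has the HOMO of partner B at -7.3 eV at B3LYP-D3(BJ)/def2-SVP and the LUMO of partner B at 0.6 eV at B3LYP-D3(BJ)/def2-SVP. The gap from the HOMO of partner B to the LUMO of partner A at B3LYP-D3(BJ)/def2-SVP, 6.4 eV, is smaller than the gap from the HOMO of partner A to the LUMO of partner B at B3LYP-D3(BJ)/def2-SVP, 6.9 eV.

The path itself comes next. The path has a single stage, and its saddle point has a single imaginary frequency of 409i cm-1. Two shares describe the motion across that saddle point. C1-C2 makes up 68% of the stretching of the two forming bonds in the imaginary mode, and O3-C5 makes up 32% of the stretching of the two forming bonds in the imaginary mode.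

Take the new carbon-carbon bond. The finished ring has C1-C2 measuring 1.51 Å at the product end of the path, and the optimised saddle point has C1-C2 measuring 2.21 Å at the transition state. The forecast of 2.18 Å for C1-C2 proved 0.03 Å too short, which counts as a hit. On the oxygen side the finished ring has O3-C5 measuring 1.37 Å at the product end of the path, and the computed saddle point has O3-C5 measuring 2.16 Å at the transition state. The forecast of 2.32 Å for O3-C5 proved 0.16 Å too long.

The place of the saddle point on the path calls for bond orders, and charges are IAO charges and bond orders are Wiberg bond orders in the IAO basis, at B3LYP-D3(BJ)/def2-SVP. The two new contacts appear as C1-C2 with a bond order of 0.33 at the transition state and O3-C5 with a bond order of 0.28. The bonds already present in the partners appear as C1-N7 with a bond order of 1.40, C2-C5 with a bond order of 2.52 and N7-O3 with a bond order of 1.24. How far along are the new bonds? C1-C2 has covered 33% of the way to its product bond order, and O3-C5 has covered 26% of the way to its product bond order. The two forming bonds have made 29% of their change in bond order on average. The blind forecast that the transition state would be central does not hold: the saddle point is early.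

The charges on the four ring-forming atoms of the two partners can be followed over the same stretch of the path. The carbon end of partner A runs from -0.26 e on C1 at the reactant end of the path to -0.19 e on C1 at the transition state. Its oxygen runs from -0.49 e on O3 at the reactant end of the path to -0.43 e on O3 at the transition state. The terminal carbon of partner B runs from -0.22 e on C2 at the reactant end of the path to -0.25 e on C2 at the transition state. Its inner carbon runs from -0.06 e on C5 at the reactant end of the path to -0.03 e on C5 at the transition state.

For the energies, the setting, unless another is named: enthalpy, ωB97M-V/def2-TZVP//B3LYP-D3(BJ)/def2-SVP, the gas phase, with a barrier measured from the complex of the two partners. For the step as a whole, the calculation arrives at a -48.5 kcal/mol reaction energy in enthalpy between the minima at the two ends of the path at ωB97M-V/def2-TZVP//B3LYP-D3(BJ)/def2-SVP in the gas phase. The barrier, counted from the complex of the two partners, moves by 0.4 kcal/mol on the way from the gas phase into the SMD (solvation model based on density) continuum model of toluene, at B3LYP-D3(BJ)/def2-SVP, in electronic energy: the two values count as about the same. The barrier, counted from the complex of the two partners, moves by 0.8 kcal/mol on the way from the gas phase into the SMD (solvation model based on density) continuum model of acetonitrile, at B3LYP-D3(BJ)/def2-SVP, in electronic energy: the two values count as about the same.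

Now the height of the barrier itself. Keeping the structures of the saddle point and of the minima on both sides as B3LYP-D3(BJ)/def2-SVP gave them, the barrier in enthalpy above the complex of the two partners in the gas phase is 11.4 kcal/mol at B3LYP-D3(BJ)/def2-SVP, 9.5 kcal/mol at PBE0-D3(BJ)/def2-SVP, 15.5 kcal/mol at ωB97X-D/6-311+G(d,p), 16.2 kcal/mol at ωB97X-D/def2-TZVP and 14.5 kcal/mol at ωB97M-V/def2-TZVP. The blind forecast of 16.5 kcal/mol for the barrier in enthalpy above the complex of the two partners at ωB97M-V/def2-TZVP//B3LYP-D3(BJ)/def2-SVP in the gas phase proved 2.0 kcal/mol too high, which counts as a hit.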